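`O=[S@:5]1[CH2:2][C:7](Cl)=[CH:1][CH2:9][O:8]1`

Look at the ring and start with what sits on it: a chlorine on C7, a hydrogen on C1, an oxygen doubly bonded to S5 outside the ring, a methylene group at C2 next to S5, and a methylene group at C9 next to O8. Here is the step as drawn: `O=[S@:5]1[CH2:2][C:7](Cl)=[CH:1][CH2:9][O:8]1>>O=[S:5]=[O:8].Cl[C:7](=[CH2:2])[CH:1]=[CH2:9]`. The step drawn here, read from left to right, is a retro-hetero-Diels-Alder loss of sulfur dioxide from a sultine to a diene. What is the reactant? It is `O=[S@:5]1[CH2:2][C:7](Cl)=[CH:1][CH2:9][O:8]1`, a six-membered ring in which S5 and O8 are bonded to each other. What stands on the other side? Two separate molecules: sulfur dioxide, `O=[S:5]=[O:8]`, and the diene `[CH2:9]=[CH:1][C:7](=[CH2:2])Cl`, which carries its chlorine on C7. Which bonds are gone? C2-S5 and C9-O8 break. Which bonds are new? C2-C7, C1-C9 and O8-S5 each rise to a double bond, while C7-C1 drops to a single bond.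

Reaction energies are differences between the separate, relaxed molecules of the two sides; the two levels differ in how the energy is computed, not in the structures: the geometries are those of B3LYP-D3(BJ)/def2-SVP; all energies are electronic energies in the gas phase. This step's reaction energy is 14.3 kcal/mol at B3LYP-D3(BJ)/def2-SVP and 8.7 kcal/mol at ωB97M-V/def2-TZVP; that is a shift of -5.6 kcal/mol. In this class, with 326 steps counted, the median shift is -5.8 kcal/mol, with eight of ten between -6.9 kcal/mol and -4.1 kcal/mol; this step, one of those counted, lies inside that span. On a further step of the class, its reaction energy at B3LYP-D3(BJ)/def2-SVP less 5.8 kcal/mol stands for the one at ωB97M-V/def2-TZVP, give or take 1.7 kcal/mol (how far that span reaches from its median); what the margin covers is the shift's spread among the counted steps, not the error of either level. Applied to this step, the rule turns 14.3 kcal/mol into 8.5 kcal/mol (less 5.8 kcal/mol); the value computed at ωB97M-V/def2-TZVP is 8.7 kcal/mol; the difference, 0.2 kcal/mol, is inside the margin.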